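`C/[CH:5]=[CH:7]/[CH:3]=[CH:9]/Cl.N#C/[CH:8]=[CH:6]/Cl`

The forecaster's first thought was of a ring closure in which a four-carbon chain adds across a two-carbon double bond. The drawn structures show what has to happen. C5 bears a methyl group and C9 bears a chlorine. C8 bears the cyano group and C6 bears the other chlorine. Two new bonds are needed to make the six-membered ring of the product `C[C@@H:5]1[CH:7]=[CH:3][C@H:9](Cl)[C@H:6](Cl)[C@H:8]1C#N`.

The forecaster reasoned that the cyano group pulls electron density toward itself, and that C6 should therefore be the more electrophilic carbon of its double bond. It reasoned that the methyl group would make C5 the richer end of the chain (probably a mistake, as a methyl there usually enriches the far end, C9), while the chlorine on C9 was thought to be only a weak donor. The forecaster argued that C5-C8 would join the supposedly richer end of the chain to the less electrophilic carbon of the double bond. It expected that contact to be the more stretched of the two at the saddle point. The forecaster thought that C9-C6 should be the tighter contact, since in the forecaster's view C6 was the true electrophilic centre. For the barrier, the forecaster judged the two-carbon component to be only mildly activated, and it expected the two chlorines at C9 and C6 to come close in space. It reasoned that bringing two free molecules into one would cost translational and rotational freedom, so that the free-energy barrier should come out well above the electronic one. The forecaster pictured both new contacts as still long and the chain as only mildly bent, so it expected a saddle point near the starting side of the path.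

Now to the names used from here on: partner A is `C/[CH:5]=[CH:7]/[CH:3]=[CH:9]/Cl`, which bears C3, C5, C7 and C9, and partner B is `N#C/[CH:8]=[CH:6]/Cl`, which bears C6 and C8. In the calculation the path has a single stage, and the reacting atoms form a ring of six at an exo saddle point. The optimised saddle point has C5-C8 at 2.35 Å at the transition state. The forecast of 2.32 Å for C5-C8 was 0.03 Å too short, which counts as a hit. The other contact appears as C9-C6 at 2.14 Å. On this second distance, the forecast of 2.15 Å for C9-C6 was 0.01 Å too long, which counts as a hit.

How far have the bonds come at that geometry? A word on definitions: charges are IAO charges and bond orders are Wiberg bond orders in the IAO basis, at B3LYP-D3(BJ)/def2-SVP. By that measure C5-C8 stands at 32% of its change in bond order at the transition state, and C9-C6 stands at 41% of its change in bond order. The computed structure also shows that on average the two forming bonds stand at 37% of their change in bond order. As to where the saddle point lies along the path, the blind forecast that the transition state would be early holds: the transition state is early.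

What does it cost to get there? The convention for the energies: unless something else is named, an energy here is a free energy (harmonic, 1 atm) at ωB97M-V/def2-TZVP on geometries from B3LYP-D3(BJ)/def2-SVP in the gas phase, and a barrier is counted from the separated molecules. Bending the partners is one part of the bill, with 20.6 kcal/mol of electronic energy to distort partner A into its transition-state shape at B3LYP-D3(BJ)/def2-SVP in the gas phase. The other partner needs 12.3 kcal/mol of electronic energy to distort partner B into its transition-state shape at B3LYP-D3(BJ)/def2-SVP in the gas phase. Against these stands an electronic interaction energy of -20.1 kcal/mol between the two distorted partners at the transition state at B3LYP-D3(BJ)/def2-SVP in the gas phase. The ring closure itself comes with a reaction energy of -26.2 kcal/mol in free energy (harmonic, 1 atm) between the separate, relaxed molecules of the two sides at ωB97M-V/def2-TZVP//B3LYP-D3(BJ)/def2-SVP in the gas phase. For the climb, the calculation finds a barrier of 34.1 kcal/mol in free energy (harmonic, 1 atm) above the separated molecules at ωB97M-V/def2-TZVP//B3LYP-D3(BJ)/def2-SVP in the gas phase. The blind forecast of 30.0 kcal/mol for the barrier in free energy (harmonic, 1 atm) above the separated molecules at ωB97M-V/def2-TZVP//B3LYP-D3(BJ)/def2-SVP in the gas phase was 4.1 kcal/mol too low.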